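What the forecaster could see: the structures, which bonds change, the level, the medium and what was being asked. What it could not see: any number from the calculation. As drawn, the step is `CC(=O)O/[CH:6]=[CH:2]/[CH:3]=[CH2:9].FC(F)[CH:5]=[O:4]>>CC(=O)O[C@@H:6]1[CH:2]=[CH:3][CH2:9][O:4][C@@H:5]1C(F)F`. As drawn, from left to right, this step is a hetero-Diels-Alder reaction of a diene with a heterodienophile. Partner A is `[CH2:9]=[CH:3]/[CH:2]=[CH:6]/OC(C)=O`, which bears C2, C3, C6 and C9, and partner B is `[O:4]=[CH:5]C(F)F`, which bears O4 and C5.

Reading the drawing: C6 carries the ester oxygen, C9 is the unsubstituted methylene end of the diene, and C5 is the aldehyde carbon next to the difluoromethyl group. Two bonds form, C6-C5 and C9-O4, and a ring of six atoms closes. C2-C3 rises to a double bond, while C6-C2, C3-C9 and C5-O4 each drop to a single bond.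

The forecaster reasoned that the ester oxygen would push electron density through the diene, but mistook C6 for the nucleophilic end, which with this donor is the far carbon, C9. It reasoned that the difluoromethyl group would make C5 strongly electrophilic. It expected a large charge transfer from diene to aldehyde, so bond formation should be very uneven. From its mistaken view of C6, it expected the nucleophile to meet the electrophile at C6-C5, with that bond well advanced at the saddle point. It thought the oxygen only weakly nucleophilic and, by the same mistake, C9 not activated (it is in fact the end that the donor activates), so C9-O4 should stay long. The forecaster judged that this unevenness and a diene still keeping its conjugation would put the transition state early. It argued that the pairing of this diene with a fluorinated aldehyde should noticeably lower the barrier of an uncatalysed aldehyde cycloaddition.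

Now the climb. Unless something else is named, barriers are counted from the separated molecules and given in electronic energy, in the gas phase, at ωB97M-V/def2-TZVP//B3LYP-D3(BJ)/def2-SVP. With the saddle point and the minima on both sides kept as optimised at B3LYP-D3(BJ)/def2-SVP, the barrier in electronic energy above the separated molecules in the gas phase comes to 12.9 kcal/mol at B3LYP-D3(BJ)/def2-SVP, 12.7 kcal/mol at B3LYP-D3(BJ)/6-31G(d), 17.9 kcal/mol at M06-2X/6-311+G(d,p), 16.8 kcal/mol at ωB97X-D/def2-SVP and 20.4 kcal/mol at ωB97M-V/def2-TZVP. The blind forecast of 21.0 kcal/mol for the barrier in electronic energy above the separated molecules at ωB97M-V/def2-TZVP//B3LYP-D3(BJ)/def2-SVP in the gas phase was 0.6 kcal/mol too high, which counts as a hit. The step as a whole comes with a -33.2 kcal/mol reaction energy between the separate, relaxed molecules of the two sides, in electronic energy at ωB97M-V/def2-TZVP//B3LYP-D3(BJ)/def2-SVP in the gas phase.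

Next, what the climb costs each partner. The electronic distortion energy of partner A at B3LYP-D3(BJ)/def2-SVP in the gas phase, 25.3 kcal/mol, is larger than that of partner B, 14.5 kcal/mol. Against that stands an electronic interaction energy of -27.0 kcal/mol between the two distorted partners at the transition state at B3LYP-D3(BJ)/def2-SVP in the gas phase.

The orbitals of the separate partners come next. The gap from the HOMO of partner B to the LUMO of partner A at B3LYP-D3(BJ)/def2-SVP, 6.7 eV, is larger than the gap from the HOMO of partner A to the LUMO of partner B at B3LYP-D3(BJ)/def2-SVP, 4.4 eV.

Now the geometry at the transition state. In the optimised structure the carbon-carbon bond shows a C6-C5 distance of 2.09 Å at the transition state. The forecast of 2.02 Å for C6-C5 was 0.07 Å too short, which counts as a hit. The carbon-oxygen bond shows a C9-O4 distance of 2.01 Å. The forecast of 2.55 Å for C9-O4 was 0.54 Å too long.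

How far have the bonds come? Charges are IAO charges and bond orders are Wiberg bond orders in the IAO basis, at B3LYP-D3(BJ)/def2-SVP. The two new bonds carry a C6-C5 bond order of 0.43 at the transition state and a C9-O4 bond order of 0.36. The carbon chain of the diene shows a C2-C3 bond order of 1.42, a C6-C2 bond order of 1.37 and a C3-C9 bond order of 1.47. C6-C5 has made 44% of its change in bond order, and C9-O4 has made 37% of its change in bond order. The two forming bonds have made 40% of their change in bond order on average. The computed structure also has a synchronicity of 0.91 at the transition state. Along the path the bonds change in one stage. The blind forecast that the transition state would be early does not hold: the saddle point is central.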